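I start with what is drawn. The boron reagent is `CO[B:4](OC)[CH2:8]/[CH:9]=[CH:2]/C`. B4 carries two methoxy groups and the methylene C8. C8 is joined to C9, and C9 is double-bonded to C2, which bears a methyl group. The partner is `C[CH:6]=[O:3]`, with a methyl group and a hydrogen on the carbonyl carbon C6. In the product `CO[B:4](OC)[O:3][C@@H:6](C)[C@H:2](C)[CH:9]=[CH2:8]`, O3 sits on B4 and C6 is joined to C2. So C2-C6 forms and B4-O3 forms. C8-B4 breaks. C9-C8 rises to a double bond, C2-C9 drops to a single bond, and O3-C6 drops to a single bond. The reacting atoms form a ring of six atoms at the transition state, a chair.

How high is the climb? The forecaster reasoned that the oxygen lone pair would begin bonding to boron at the outset, and that this same motion would make the allyl end nucleophilic. It reasoned that the methoxy groups would dampen the acidity of boron. It thought that the methyl on C2 would add some resistance. The barrier should therefore not vanish, in the forecaster's view. For the reaction energy, the forecaster argued that a strong boron-oxygen bond and a new carbon-carbon bond would outweigh what is given up.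

Now I need a convention: energies are given in electronic energy at ωB97M-V/def2-TZVP//B3LYP-D3(BJ)/def2-SVP in the gas phase, unless something else is named, and a barrier is counted from the separated molecules. For this saddle point the calculation gives a barrier in electronic energy above the separated molecules at ωB97M-V/def2-TZVP//B3LYP-D3(BJ)/def2-SVP in the gas phase that comes to 5.5 kcal/mol. The blind forecast of 11.0 kcal/mol for the barrier in electronic energy above the separated molecules at ωB97M-V/def2-TZVP//B3LYP-D3(BJ)/def2-SVP in the gas phase came out 5.5 kcal/mol too high. The far side of the step lies at a reaction energy of -42.4 kcal/mol in electronic energy between the separate, relaxed molecules of the two sides at ωB97M-V/def2-TZVP//B3LYP-D3(BJ)/def2-SVP in the gas phase. On that quantity, the blind forecast of -26.0 kcal/mol for the reaction energy in electronic energy between the separate, relaxed molecules of the two sides at ωB97M-V/def2-TZVP//B3LYP-D3(BJ)/def2-SVP in the gas phase came out 16.4 kcal/mol too high.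

I commit to that number and change the kind of energy, one step at a time. Zero-point energy comes next: going from electronic energy to electronic energy with zero-point energy at B3LYP-D3(BJ)/def2-SVP in the gas phase raises the barrier, counted from the separated molecules, by 2.1 kcal/mol. Then the thermal part: going from electronic energy to enthalpy at B3LYP-D3(BJ)/def2-SVP in the gas phase moves the barrier, counted from the separated molecules, by 0.8 kcal/mol, which counts as about the same. Then the free energy, where I find a barrier in free energy (harmonic, 1 atm) above the separated molecules at ωB97M-V/def2-TZVP//B3LYP-D3(BJ)/def2-SVP in the gas phase that comes to 22.1 kcal/mol. The soft vibrations can be handled differently. After Grimme, each vibration's entropy lies between that of a harmonic oscillator and that of a free rotor, closer to the rotor the softer the vibration, while zero-point energy and enthalpy stay harmonic. With that treatment I get a barrier in free energy (low modes after Grimme, 1 atm) above the separated molecules at ωB97M-V/def2-TZVP//B3LYP-D3(BJ)/def2-SVP in the gas phase that comes to 21.8 kcal/mol.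

Next I keep the geometries and swap the level: on the geometries optimised at B3LYP-D3(BJ)/def2-SVP, the saddle point's and those of the minima on both sides, the barrier in electronic energy above the separated molecules in the gas phase comes to -0.3 kcal/mol at B3LYP-D3(BJ)/def2-SVP, 6.1 kcal/mol at B3LYP-D3(BJ)/def2-TZVP, 8.1 kcal/mol at ωB97X-D/6-311+G(d,p), 3.1 kcal/mol at ωB97X-D/def2-SVP and 5.5 kcal/mol at ωB97M-V/def2-TZVP. Against the geometry's own level, going from B3LYP-D3(BJ)/def2-SVP to B3LYP-D3(BJ)/def2-TZVP//B3LYP-D3(BJ)/def2-SVP, in electronic energy in the gas phase, raises the barrier, counted from the separated molecules, by 6.3 kcal/mol. Likewise, going from B3LYP-D3(BJ)/def2-SVP to ωB97X-D/def2-SVP//B3LYP-D3(BJ)/def2-SVP, in electronic energy in the gas phase, raises the barrier, counted from the separated molecules, by 3.3 kcal/mol. And going from B3LYP-D3(BJ)/def2-SVP to ωB97X-D/6-311+G(d,p)//B3LYP-D3(BJ)/def2-SVP, in electronic energy in the gas phase, raises the barrier, counted from the separated molecules, by 8.4 kcal/mol.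

One setting is left, the standard state. With it changed, the same saddle point has a barrier in free energy (low modes after Grimme, 1 M) above the separated molecules at ωB97M-V/def2-TZVP//B3LYP-D3(BJ)/def2-SVP in the gas phase that comes to 19.9 kcal/mol.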